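The drawing `CC[n:8]1[n:2][c:9](-c2cccc(F)c2)[o:7][c:1]1=O>>CC[N-:8][N+:2]#[C:9]c1cccc(F)c1.O=[C:1]=[O:7]` has two bonds to break and none to make between atoms that start apart: C9-O7 breaks and N8-C1 breaks. The starting material is a neutral five-membered ring with a carbonyl group in it. Going round it, the atoms are O7, C1, N8, N2 and C9. C1 carries the carbonyl oxygen and stands between O7 and N8, which makes that stretch a cyclic carbamate. N8 carries an ethyl group. N2 carries no group and has a double bond to C9. C9 carries a phenyl ring with one fluorine, meta to the ring carbon bonded to C9. The two cuts leave O7 with C1 on one side and N8, N2 and C9 on the other. The piece with C1 leaves as carbon dioxide, a small neutral molecule in which C1-O7 rises to a double bond. The other piece is an open chain, where C9-N2 rises to a triple bond, N2 bears a positive formal charge and N8 bears a negative one.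

Of this reaction's class 47 reactions are computed by us and summarised on a card (the numbers of one class's reactions, counted together); each is, as drawn, a loss of carbon dioxide from a 1,3,4-oxadiazol-2(3H)-one to a nitrile imine; these reactions all start from a 3-methyl-1,3,4-oxadiazol-2-one with an aryl or hetaryl group at position 5, a 3-ethyl-1,3,4-oxadiazol-2-one with an aryl or hetaryl group at position 5, or a 5-methyl-1,3,4-oxadiazol-2-one with an aryl or hetaryl group on nitrogen 3. The level is ωB97M-V/def2-TZVP//B3LYP-D3(BJ)/def2-SVP in the gas phase, the energies are electronic, and a barrier counts from the minimum at the reactant end of the path. The card's median barrier is 60.2 kcal/mol, and eight of ten of its barriers lie between 58.5 kcal/mol and 62.3 kcal/mol. Tried on its own members, each left out in turn, the median of the others misses the calculated barrier by 1.3 kcal/mol on the mean; 79% of these estimates lie within two kcal/mol. Without this reaction in the count the card's median, its estimate, is 60.1 kcal/mol. The calculation on this reaction itself puts the barrier at 61.4 kcal/mol. Of the card's barriers eight in ten fill a range, and this one lies inside it. At 1.3 kcal/mol too low, the estimate's miss is about as large as the card's mean error of 1.3 kcal/mol. At the saddle point, for C9-O7 the card's middle eight tenths run from 2.28 Å to 2.48 Å, the card's estimate is 2.46 Å, the calculated length 2.47 Å; for N8-C1 the card's middle eight tenths run from 1.66 Å to 1.77 Å, the card's estimate is 1.68 Å, the calculated length 1.66 Å.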